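Notes on this one start from the bonds to make and break, with the labels as drawn in `CC(=O)[C:5]#[N+:1][N-:9]C.N#CC[N:7]=[CH2:4]>>CC(=O)[C:5]1=[N:1][N:9](C)[CH2:4][N:7]1CC#N`.

As drawn, from left to right, this step is a 1,3-dipolar cycloaddition of a nitrile imine to an imine.

Two bonds form: C5-N7 and N9-C4. Nothing breaks outright. C5-N1 is a triple bond on the left and a double bond in the product, and N7-C4 drops to a single bond.

On the left, the nitrile imine is `CC(=O)[C:5]#[N+:1][N-:9]C`: C5 carries an acetyl group and is tied to N1, and N1 is tied to N9, which carries a methyl group. N1 bears the formal positive charge, N9 the formal negative one. Its partner, the imine `N#CC[N:7]=[CH2:4]`, has a methylene end at C4, with two hydrogens on that carbon, and a cyanomethyl group on N7.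

On the right stands one neutral molecule, `CC(=O)[C:5]1=[N:1][N:9](C)[CH2:4][N:7]1CC#N`, with a five-membered ring of C5, N1, N9, C4 and N7. N7 now has three carbons on it: C5, C4 and the methylene carbon of the cyanomethyl group. N9 has C4, the methyl carbon and N1 on it.

By reaction energy is meant the difference between the separate, relaxed molecules of the two sides; the comparison is of electronic energies in the gas phase; only the level of the energy changes: the geometries are those of B3LYP-D3(BJ)/def2-SVP. From B3LYP-D3(BJ)/def2-SVP to ωB97M-V/def2-TZVP this step's reaction energy goes from -65.5 kcal/mol to -66.6 kcal/mol; the shift is -1.1 kcal/mol. Among the 49 steps counted for this class, the median shift is -3.0 kcal/mol and eight of ten fall between -4.9 kcal/mol and -1.7 kcal/mol; this step is among those counted and lies over that span. On a further step of the class, the class's rule gives its reaction energy at ωB97M-V/def2-TZVP as the one at B3LYP-D3(BJ)/def2-SVP less 3.0 kcal/mol; the margin is 1.9 kcal/mol, that span's farthest reach from its median; such a margin covers the move from one level to the other and says nothing of the error left at the second. Applied to this step, the rule turns -65.5 kcal/mol into -68.5 kcal/mol (less 3.0 kcal/mol); the value computed at ωB97M-V/def2-TZVP is -66.6 kcal/mol, a gap of 1.9 kcal/mol, inside the margin; since the margin is the span's longer side, a step beyond the end nearer the median can still lie inside it.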